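Two molecules meet here. One is `Brc1ccc(/[CH:5]=[S+:8]/[O-:3])cc1`, a chain of three reacting atoms: C5 carries one hydrogen and an aryl ring with a bromine atom on it, S8 stands in the middle with a formal positive charge, and O3 sits at the other end with a formal negative charge. The other is `C[C:1]#[C:4]Br`, a triple bond between C1, which carries a methyl group, and C4, which carries bromine. Each end of the chain can reach either carbon of the triple bond.

Which bonds does each path make? On the bromo-bearing carbon at oxygen path, drawn as `Brc1ccc(/[CH:5]=[S+:8]/[O-:3])cc1.C[C:1]#[C:4]Br>>C[C:1]1=[C:4](Br)[O:3][S:8][C@@H:5]1c1ccc(Br)cc1`, C5-C1 forms and O3-C4 forms. On the bromo-bearing carbon at carbon path, drawn as `Brc1ccc(/[CH:5]=[S+:8]/[O-:3])cc1.C[C:1]#[C:4]Br>>C[C:1]1=[C:4](Br)[C@H:5](c2ccc(Br)cc2)[S:8][O:3]1`, C5-C4 forms and O3-C1 forms. In each product a ring of five atoms closes, C5-S8 drops to a single bond, and C1 and C4 stay joined by a double bond. The two products differ in which of these two carbons stands next to O3 and which stands next to C5.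

Which path should have the lower barrier? From the structures the forecaster reasoned that C5 would be the soft end of the chain. It reasoned that O3 would be the harder and, probably mistakenly, the less nucleophilic end: in such a chain the oxygen is usually the more nucleophilic one. From its own ranking of the ends, the forecaster expected the main orbital contact to run from C5 to the carbon with the larger coefficient in the empty orbital of the triple bond. It thought, probably mistakenly, that the methyl group on C1 would enlarge that coefficient at C4 (such a donor usually enlarges it at its own carbon), and it thought that the bromine would make C4 the more electrophilic end. The forecaster thought that bringing the aryl-bearing C5 to the bromine-bearing C4 would count against that path, but it judged that the electronic preference at this contact should outweigh the objection. The forecaster expected that the path forming C5-C4 would have the lower barrier. The forecaster guessed a size for the gap as well.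

Unless something else is named, an energy here is an electronic energy at ωB97M-V/def2-TZVP on geometries from B3LYP-D3(BJ)/def2-SVP in the gas phase, and a barrier is counted from the separated molecules. The blind forecast that the bromo-bearing carbon at carbon path would have the lower barrier holds: the barrier in electronic energy above the separated molecules at ωB97M-V/def2-TZVP//B3LYP-D3(BJ)/def2-SVP in the gas phase on the bromo-bearing carbon at oxygen path, 20.9 kcal/mol, is higher than that on the bromo-bearing carbon at carbon path, 17.8 kcal/mol. On the size of the gap, the blind forecast of 2.0 kcal/mol for the gap by which the bromo-bearing carbon at carbon path would lie below the other, both barriers taken in electronic energy above the separated molecules at ωB97M-V/def2-TZVP//B3LYP-D3(BJ)/def2-SVP in the gas phase, came out 1.1 kcal/mol too small, which counts as a hit.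

How far have the bonds come at the two transition states? Bond orders are Wiberg bond orders in the IAO basis, at B3LYP-D3(BJ)/def2-SVP. In each path the reacting atoms form a ring of five atoms there. Start with the path that puts oxygen on the bromo-bearing carbon. Its optimised structure has lengths of 2.30 Å for C5-C1 and 2.13 Å for O3-C4 at the transition state of the bromo-bearing carbon at oxygen path. C5-C1 has covered 30% of the way to its product bond order, and O3-C4 has covered 27% of the way to its product bond order. At the transition state of the bromo-bearing carbon at oxygen path, C5-C1 and O3-C4 are about equally far along.

The path that puts carbon on the bromo-bearing carbon comes next. Its optimised structure has lengths of 2.27 Å for C5-C4 and 2.19 Å for O3-C1 at the transition state of the bromo-bearing carbon at carbon path. C5-C4 has covered 30% of the way to its product bond order, and O3-C1 has covered 24% of the way to its product bond order. The transition state is early in both paths.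

What do the two barriers come to side by side? The bromo-bearing carbon at carbon path is favoured over the bromo-bearing carbon at oxygen path, of the paths computed. In numbers, the barrier in electronic energy above the separated molecules at ωB97M-V/def2-TZVP//B3LYP-D3(BJ)/def2-SVP in the gas phase of the bromo-bearing carbon at carbon path lies 3.1 kcal/mol below that of the bromo-bearing carbon at oxygen path.

And the products? On the product side, the reaction energy in electronic energy between the separate, relaxed molecules of the two sides at ωB97M-V/def2-TZVP//B3LYP-D3(BJ)/def2-SVP in the gas phase on the bromo-bearing carbon at oxygen path, -55.3 kcal/mol, is higher than that on the bromo-bearing carbon at carbon path, -58.4 kcal/mol.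

One further comparison remains for the same two transition states. The barrier in electronic energy above the separated molecules at B3LYP-D3(BJ)/def2-SVP in the gas phase on the bromo-bearing carbon at carbon path, 8.3 kcal/mol, is lower than that on the bromo-bearing carbon at oxygen path, 11.6 kcal/mol.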